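Let us begin with what the forecaster could see, and what not. It had the two drawn molecules, the product, the list of bonds that change, and the level and medium of the calculation. It had no energy, no length and no bond order. You are in the same position for the next few minutes, so look at the drawing with me.

To fix the names, partner A is `[CH2:9]=[CH:8]/[CH:2]=[CH:6]/Cl`, which bears C2, C6, C8 and C9, and partner B is `[CH2:7]=[CH:1]C(=O)NC`, which bears C1 and C7. The whole reaction is `Cl/[CH:6]=[CH:2]/[CH:8]=[CH2:9].CNC(=O)[CH:1]=[CH2:7]>>CNC(=O)[C@H:1]1[CH2:9][CH:8]=[CH:2][C@@H:6](Cl)[CH2:7]1`. What has to happen? C9-C1 forms and C6-C7 forms, and a six-membered carbon ring is the result. In the drawing C8-C2 rises to a double bond. C9-C8 drops to a single bond, and so do C2-C6 and C1-C7. The chlorine stands on C6 and the amide group on C1. At the saddle point the reacting atoms form a ring of six, in the endo shape, with the amide carbonyl group s-cis to the reacting double bond beside it.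

Now the forecast. The forecaster reasoned that the amide carbonyl pulls electron density out of the double bond of the acrylamide, so that C7 should be the more electrophilic of its two carbons. It thought that the end of the chlorodiene away from the chlorine would be the one with more electron density to offer. The forecaster judged the pairing of ends drawn here to be the less favourable one, so that any bias letting one new bond run ahead should be muted. It still expected the bond to the amide-bearing carbon to lag, and it expected the bond to C7 to be the shorter of the two at the saddle point. On the barrier, the forecaster pictured a diene with only mild activation meeting a simple acrylamide, with the mismatched pairing and the chlorine next to a forming bond counting against the reaction, and it expected a height to suit. With both new bonds still long in its picture, the forecaster concluded that the saddle point would come early on the way to the product.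

What does the optimised saddle point look like? Take the bond at the amide-bearing carbon: you find a C9-C1 distance of 2.33 Å at the transition state. On that length, the forecast of 2.30 Å for C9-C1 came out 0.03 Å too short, which counts as a hit. At the chlorine-bearing carbon the structure has a C6-C7 distance of 2.16 Å. The forecast of 2.15 Å for C6-C7 came out 0.01 Å too short, which counts as a hit.

How far have the bonds come by then? A word on the measure before you read any of it: the bond orders are of Wiberg's kind, in the IAO basis and the charges are IAO charges, at B3LYP-D3(BJ)/def2-SVP. By that measure C9-C1 has made 31% of its change in bond order at the transition state, and C6-C7 has made 39% of its change in bond order. Over the pair, on average the two forming bonds stand at 35% of their change in bond order. As for where the saddle point lies on the path, the blind forecast that the transition state would be early holds: the saddle point is early.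

How high is the climb? You need the convention before any energy: unless something else is named, an energy here is an enthalpy at ωB97M-V/def2-TZVP on geometries from B3LYP-D3(BJ)/def2-SVP in the gas phase, and a barrier is counted from the separated molecules. Where the geometry was optimised, the calculation gives a 12.4 kcal/mol barrier in enthalpy above the separated molecules at B3LYP-D3(BJ)/def2-SVP in the gas phase. A second functional on the same geometry gives a 19.0 kcal/mol barrier in enthalpy above the separated molecules at ωB97X-D/6-311+G(d,p)//B3LYP-D3(BJ)/def2-SVP in the gas phase. The value to judge by is a 19.1 kcal/mol barrier in enthalpy above the separated molecules at ωB97M-V/def2-TZVP//B3LYP-D3(BJ)/def2-SVP in the gas phase. And the verdict for the barrier: the blind forecast of 22.5 kcal/mol for the barrier in enthalpy above the separated molecules at ωB97M-V/def2-TZVP//B3LYP-D3(BJ)/def2-SVP in the gas phase came out 3.4 kcal/mol too high.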